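`C[C:6](=[CH2:8])[CH-:9][N+:1]#[C:7]c1ccccc1F>>C[C:6]1=[CH:9][N:1]=[C:7](c2ccccc2F)[CH2:8]1`

`COC(=O)c1ccc([C:7]#[N+:1][CH-:9][C:6](C)=[CH2:8])cc1>>COC(=O)c1ccc([C:7]2=[N:1][CH:9]=[C:6](C)[CH2:8]2)cc1`

As drawn, from left to right, either reaction is a 1,5-electrocyclisation of a C-vinyl nitrile ylide.

Both reactions share one open chain of five atoms, C8, C6, C9, N1 and C7, and both molecules are neutral overall with two formal charges inside that chain. C8 is a methylene end, joined by a double bond to C6, which also carries a methyl group. C6 is bonded to C9, a carbon with one hydrogen and the formal negative charge. C9 is bonded to N1, which bears the formal positive charge and is joined by a triple bond to C7. In each reaction the two ends of the chain meet: the new bond C7-C8 forms and closes the ring, and no bond breaks. C6-C8 drops to a single bond, C9-C6 rises to a double bond, and the triple bond C7-N1 is drawn as a double bond in the product. The one change between the reactions is the aryl group on C7, the atom that gains the new bond. In the 2-fluorophenyl member, the fluorine stands on the ring position next to the carbon bound to C7. In the 4-(methoxycarbonyl)phenyl member, the ester group stands on the ring position opposite that carbon. Each product is a five-membered ring of four carbons and one nitrogen, with the aryl group on C7, the methyl group on C6 and a methylene unit at C8.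

Both kinds of energy rest on the geometries computed at B3LYP-D3(BJ)/def2-SVP, and the harmonic frequencies are computed there too; either member's barrier starts from the reactant at its lowest located minimum; at 1.0 kcal/mol or less a gap counts as too close to call; every barrier below is computed at B3LYP-D3(BJ)/def2-SVP in the gas phase; the free energies are for 298.15 K, each molecule taken as an ideal gas at 1 atm. For the 2-fluorophenyl member the barrier in electronic energy is 14.2 kcal/mol, for the 4-(methoxycarbonyl)phenyl member it is 12.6 kcal/mol, a gap of 1.6 kcal/mol with the 4-(methoxycarbonyl)phenyl member as the lower. The 2-fluorophenyl member's barrier stands at 14.0 kcal/mol and the 4-(methoxycarbonyl)phenyl member's at 13.4 kcal/mol in free energy, a gap of 0.6 kcal/mol: too close to call. With the change of the kind of energy the 2-fluorophenyl member's barrier moves by -0.2 kcal/mol and the 4-(methoxycarbonyl)phenyl member's by +0.8 kcal/mol; the gap between the two, counted as the 4-(methoxycarbonyl)phenyl member's barrier less the 2-fluorophenyl member's, changes from -1.6 kcal/mol to -0.6 kcal/mol, by 1.0 kcal/mol. With 112 pairs of 98 reactions of this class counted, 0.8 kcal/mol is the median size of a barrier's move and 0.4 kcal/mol that of a gap's; eight of ten gaps move by 1.1 kcal/mol or less; of the 57 pairs whose gap is called in electronic energy, the order in free energy is the same in 43, the reverse in 1 and too close to call in 13; the count takes in this pair too. Should a further pair of this class come up, the estimate of the gap in free energy is the gap in electronic energy, to within 1.1 kcal/mol in eight cases of ten; a barrier by itself moves by 0.8 kcal/mol in the median, at least twice as far as a gap (0.4 kcal/mol); the 1.1 kcal/mol comes from the spread of the gaps' moves and says nothing of the error of the harmonic treatment. This pair's own move of the gap, 1.0 kcal/mol, lies within the 1.1 kcal/mol that covers eight cases of ten; the order of the two is called in electronic energy and too close to call in free energy.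

How often such an estimate holds was counted on some computed cases of the class; for further cases it may hold less often.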